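Start with what is drawn. The reactant `O=C1C[C@@H]2[NH:1][C@:4]12[CH3:8]` is a four-membered ketone ring that shares one edge with an aziridine. C4 is the ring-fusion carbon. It carries the methyl carbon C8, it is bonded to the ring nitrogen N1, and it sits directly beside the carbonyl carbon. N1 holds one hydrogen and is bonded to both carbons of the shared edge. In the product `[O-]C1=[C:4]2[C@H](C1)[NH+:1]2[CH3:8]` the methyl group stands on nitrogen, N1 is drawn with a positive charge, C4 has a double bond to the former carbonyl carbon, and the oxygen is drawn with a negative charge.

Two bonds change. C8-C4 breaks. C8-N1 forms. C4 and N1 are already neighbours, so the three reacting atoms make a three-membered ring as the methyl group crosses over.

What would one expect from the drawings alone? The forecaster reasoned that the methyl group should move much like a cation onto the nitrogen lone pair, and that the electron pair left on C4 should spread into the neighbouring carbonyl group. It reasoned that both changing bonds share the migrating carbon in one bridged arrangement, so the two bonds should change together. On the same grounds the forecaster expected a single stage with no resting place on the way. The forecaster thought that making separated charges with nothing around to steady them would be costly, so the step should run strongly upward in energy. From that the forecaster expected a late transition state, with the methyl group almost handed over to nitrogen. The forecaster guessed a barrier that would be high but still within what a hard rearrangement might demand.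

Now follow the methyl group along the path. Two conventions are needed: barriers are counted from the minimum at the reactant end of the path; unless something else is named they are given in electronic energy, in the gas phase, at B3LYP-D3(BJ)/def2-SVP, and bond orders are Wiberg bond orders in the IAO basis. The place to look is the triangle of C8, C4 and N1, right where the bond changes open: 1% into the stretch of the path in which the bonds change, the electronic energy at B3LYP-D3(BJ)/def2-SVP in the gas phase stands at 62.5 kcal/mol above the minimum at the reactant end of the path; C8-N1 is 2.11 Å long (bond order 0.04), C8-C4 is 1.73 Å long (0.94).

Next, where does the top of the hill lie? The calculation gives a 107.2 kcal/mol barrier in electronic energy above the minimum at the reactant end of the path at B3LYP-D3(BJ)/def2-SVP in the gas phase. A second treatment on the same geometries gives a 105.7 kcal/mol barrier in electronic energy above the minimum at the reactant end of the path at ωB97M-V/def2-TZVP//B3LYP-D3(BJ)/def2-SVP in the gas phase. On the height, the blind forecast of 54.0 kcal/mol for the barrier in electronic energy above the minimum at the reactant end of the path at B3LYP-D3(BJ)/def2-SVP in the gas phase came out 53.2 kcal/mol too low. As for the location of the top, the transition state comes at 55% of the stretch of the path in which the bonds change, and the blind forecast that the transition state would be late does not hold: judged by how far the bond changes have come, the transition state is central.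

How do the two bonds share the journey? For the new bond, C8-N1 is half changed at 53% of the stretch of the path in which the bonds change; for the old one, C8-C4 is half changed at 49% of that stretch. On the sequence, the blind forecast that the two bonds would change together along the path is left without a verdict here.

Beyond the top, look again at the same triangle, now on the product side: 77% into the stretch of the path in which the bonds change, the electronic energy at B3LYP-D3(BJ)/def2-SVP in the gas phase stands at 99.0 kcal/mol above the minimum at the reactant end of the path; C8-N1 is 1.66 Å long (bond order 0.81), C8-C4 is 2.14 Å long (0.16).

That leaves the overall form of the path: the blind forecast that the path would run in one stage holds: the path has a single stage.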